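Right, look at the two structures with me. The first partner is `C/[N+:2]([O-:5])=[CH:6]/C1CC1`. N2 carries a methyl group and O5, and it is double-bonded to C6. What sits on C6? A hydrogen and a cyclopropyl ring. As drawn, N2 bears the formal positive charge and O5 the formal negative charge. The second partner is `c1cc([C:7]#[CH:3])co1`. What do you see at its reacting end? A triple bond between C7 and C3. C3 is the terminal carbon and carries a hydrogen, and C7 carries a furan ring.

Here is the step as a whole: `C/[N+:2]([O-:5])=[CH:6]/C1CC1.c1cc([C:7]#[CH:3])co1>>C[N:2]1[O:5][CH:3]=[C:7](c2ccoc2)[C@@H:6]1C1CC1`. The step drawn here, read from left to right, is a 1,3-dipolar cycloaddition of a nitrone to an alkyne.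

Now compare the two sides. Which bonds are new? Two bonds form, C6-C7 and O5-C3. What becomes of the old ones? C6-N2 drops to a single bond, and C7-C3, drawn triple on the left, is drawn double on the right. The product holds a ring of five atoms. You can walk round it with your finger: N2, O5, C3, C7, C6 and back to N2. The methyl group is still on N2, the cyclopropyl ring on C6 and the furan ring on C7. That part needs only a pencil.

The path itself needs a calculation, so take its two yardsticks next. What follows is electronic energy at B3LYP-D3(BJ)/def2-SVP in the gas phase, with each barrier counted from the complex of the two partners, wherever nothing else is named. Bond orders are Wiberg bond orders in the IAO basis.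

Where does the transition state lie? The transition state is reached at 41% of the stretch of the path in which the bonds change. And how high is it? The calculation gives a barrier that comes to 17.9 kcal/mol above the complex of the two partners, in electronic energy at B3LYP-D3(BJ)/def2-SVP in the gas phase. Beside that stands a barrier that comes to 20.5 kcal/mol above the complex of the two partners, in electronic energy at ωB97M-V/def2-TZVP//B3LYP-D3(BJ)/def2-SVP in the gas phase. Which of the two new bonds has come further at that point? O5-C3 and C6-C7 are about equally far along at the transition state. How far have they come? Early or late is judged here by the bond orders: on average the two forming bonds have come 31% of their way at the transition state (early under 40%, late over 60%), which makes it early; the place on the way, in per cent of the stretch, is a second measure.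

Now look at C6 and C7, and at O5 and C3. 49% of the way along the stretch of the path in which the bonds change, the electronic energy at B3LYP-D3(BJ)/def2-SVP in the gas phase lies 16.8 kcal/mol above the complex of the two partners; C6-C7 measures 2.17 Å (bond order 0.42), O5-C3 measures 1.93 Å (0.48). Do C6-C7 and O5-C3 change together, or one after the other? Along the path C6-C7 and O5-C3 change together.

Stay with C6-C7 and O5-C3. 100% of the way along the stretch of the path in which the bonds change, the electronic energy at B3LYP-D3(BJ)/def2-SVP in the gas phase lies 27.9 kcal/mol below the complex of the two partners; C6-C7 measures 1.60 Å (bond order 0.93), O5-C3 measures 1.40 Å (1.03). From the point at 100% of that stretch the energy has 11.9 kcal/mol yet to fall to the minimum at the product end of the path. Your last number is a reaction energy of -39.8 kcal/mol between the minima at the two ends of the path, in electronic energy at B3LYP-D3(BJ)/def2-SVP in the gas phase.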